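Read off the drawn structures, `COC(=O)[C:5](/[CH:8]=[N:2]/c1ccccc1OC)=[N+:9]=[N-:1]>>COC(=O)[c:5]1[cH:8][n:2](-c2ccccc2OC)[n:1][n:9]1` puts a methyl ester on C5 and, on N2, a phenyl ring with a methoxy group ortho to the point of attachment, while C8 carries one hydrogen. The step drawn here, read from left to right, is a ring closure of an alpha-diazoimine to a 1,2,3-triazole. The reactant `COC(=O)[C:5](/[CH:8]=[N:2]/c1ccccc1OC)=[N+:9]=[N-:1]` is an open chain running from N1 through N9, C5 and C8 to N2, with the ester and the aryl group as its substituents. At one end stands the diazo group: N1 is the terminal nitrogen, drawn with a formal negative charge, and N9 is the central nitrogen, drawn with a formal positive charge and with double bonds to both N1 and C5. At the other end stands the imine, in which C8 carries a double bond to N2. Between these two units lies a single bond, C8-C5, so C5 bears the diazo group, the ester carbonyl carbon and the imine carbon. The molecule is neutral overall, and its two formal charges sit on adjacent nitrogens. N2 and N1 are the two ends of the chain, and they share no bond in the reactant. In this step N2-N1 forms, and the new bond closes the chain on itself. N2-C8 and C5-N9 drop to single bonds, and C8-C5 gains double-bond character. N1 and N9 stay bonded to each other. New in the product `COC(=O)[c:5]1[cH:8][n:2](-c2ccccc2OC)[n:1][n:9]1` is a five-membered triazole ring, with the formal charges gone and N2 bearing the aryl group as a ring nitrogen. Reactant and product are isomers: no atom enters or leaves. On geometries from B3LYP-D3(BJ)/def2-SVP throughout: electronic energies in the gas phase, with barriers from the reactant at its lowest located minimum. At M06-2X/def2-TZVP this step's barrier is 10.2 kcal/mol, at ωB97M-V/def2-TZVP 7.9 kcal/mol: a move by -2.3 kcal/mol. Of its class 65 steps are computed alike: for them that move has a median of -2.4 kcal/mol, and eight of ten lie between -3.0 kcal/mol and -1.9 kcal/mol: this step lies inside that span. For a next step of this class computed alike: add the class's median to the barrier at M06-2X/def2-TZVP and allow for 0.6 kcal/mol: in eight of ten or more of these steps the sum lay that near the barrier at ωB97M-V/def2-TZVP. On this step itself 10.2 kcal/mol with the median added gives 7.8 kcal/mol, 0.1 kcal/mol from the 7.9 kcal/mol at ωB97M-V/def2-TZVP: within that allowance; without the median added the miss is 2.3 kcal/mol; this step is one of the 65 steps counted.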